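In `[CH:2]#[N+:8][NH-:4].COC(=O)CC[C:6]#[CH:9]>>COC(=O)CC[c:6]1[cH:2][n:8][nH:4][cH:9]1`, hydrogen is the sole substituent on C2, N4 and C9, and C6 carries the chain that ends in the methyl ester group. C2 and N4 are joined through N8, which bears the formal positive charge, and N4 bears the formal negative charge. C6 and C9 are the two carbons of the triple bond, with C9 at the terminus. The product side shows a five-membered ring made of C6, C2, N8, N4 and C9, with the ester chain on C6. C2-C6 and N4-C9 are the two new bonds.

As drawn, from left to right, this step is a 1,3-dipolar cycloaddition of a nitrile imine to an alkyne.

The saddle point and the minima on both sides were optimised at B3LYP-D3(BJ)/def2-SVP, and each other level named below is a single point on those geometries. How high is the barrier at this one saddle point, what is the energy of the whole step, and how far do these numbers differ from level to level? What part does the dispersion term play in the barrier?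

Energies are given in electronic energy at B3LYP-D3(BJ)/def2-SVP in the gas phase and a barrier is counted from the separated molecules, unless something else is named. For the step itself, the calculation arrives at a 5.7 kcal/mol barrier at B3LYP-D3(BJ)/def2-SVP in the gas phase, in electronic energy, above the separated molecules. Carried through to the product, the step comes to a -110.2 kcal/mol reaction energy at B3LYP-D3(BJ)/def2-SVP in the gas phase, in electronic energy, between the separate, relaxed molecules of the two sides.

The other levels now come one after another, each on the same structures. The first of them yields an 11.8 kcal/mol barrier at B3LYP/def2-SVP//B3LYP-D3(BJ)/def2-SVP in the gas phase, in electronic energy, above the separated molecules. For the whole step it gives a -104.4 kcal/mol reaction energy at B3LYP/def2-SVP//B3LYP-D3(BJ)/def2-SVP in the gas phase, in electronic energy, between the separate, relaxed molecules of the two sides. At B3LYP-D3(BJ)/def2-SVP, in electronic energy, the D3(BJ) dispersion term lowers the barrier, counted from the separated molecules, by 6.1 kcal/mol.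

Next, the saddle point carries an 8.3 kcal/mol barrier at B3LYP-D3(BJ)/def2-TZVP//B3LYP-D3(BJ)/def2-SVP in the gas phase, in electronic energy, above the separated molecules. The whole step stands at a -101.5 kcal/mol reaction energy at B3LYP-D3(BJ)/def2-TZVP//B3LYP-D3(BJ)/def2-SVP in the gas phase, in electronic energy, between the separate, relaxed molecules of the two sides. With B3LYP-D3(BJ)/def2-SVP as the reference, B3LYP-D3(BJ)/def2-TZVP//B3LYP-D3(BJ)/def2-SVP gives a barrier, counted from the separated molecules, that is 2.6 kcal/mol higher, in electronic energy in the gas phase.

Two further levels remain. The first of these two assigns the saddle point an 8.5 kcal/mol barrier at M06-2X/6-311+G(d,p)//B3LYP-D3(BJ)/def2-SVP in the gas phase, in electronic energy, above the separated molecules. Its value for the whole step is a -109.7 kcal/mol reaction energy at M06-2X/6-311+G(d,p)//B3LYP-D3(BJ)/def2-SVP in the gas phase, in electronic energy, between the separate, relaxed molecules of the two sides. With B3LYP-D3(BJ)/def2-SVP as the reference, M06-2X/6-311+G(d,p)//B3LYP-D3(BJ)/def2-SVP gives a barrier, counted from the separated molecules, that is 2.8 kcal/mol higher, in electronic energy in the gas phase.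

The saddle point comes out, in the last calculation, with a 5.4 kcal/mol barrier at PBE0-D3(BJ)/def2-SVP//B3LYP-D3(BJ)/def2-SVP in the gas phase, in electronic energy, above the separated molecules. The whole step comes out at a -121.1 kcal/mol reaction energy at PBE0-D3(BJ)/def2-SVP//B3LYP-D3(BJ)/def2-SVP in the gas phase, in electronic energy, between the separate, relaxed molecules of the two sides. With B3LYP-D3(BJ)/def2-SVP as the reference, PBE0-D3(BJ)/def2-SVP//B3LYP-D3(BJ)/def2-SVP moves the barrier, counted from the separated molecules, by no more than 0.3 kcal/mol, in electronic energy in the gas phase: the two values count as about the same.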